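Take the bonds that have to be made and broken, label by label, in this reaction: `C[CH:4]=[N+:1]=[N-:7].C/[CH:2]=[N:3]/C>>C[C@@H:4]1[N:1]=[N:7][N:3](C)[C@@H:2]1C`. The step drawn here, read from left to right, is a 1,3-dipolar cycloaddition of a diazo compound to an imine.

What are you looking at on the left? Two molecules. One is diazoethane, a chain of C4, N1 and N7, with a formal plus charge on N1 and a formal minus charge on N7. The other is an imine, with its double bond between C2 and N3.

What has to be made? Two bonds form. C4-C2 joins the diazo carbon to the imine carbon, and N7-N3 joins the end nitrogen of the diazo group to the imine nitrogen. And what has to be broken? No pair of atoms comes apart: every pair bonded on the left is still bonded on the right. C4-N1 drops to a single bond. C2-N3 drops to a single bond as well. N1-N7 is drawn as a double bond on both sides of the arrow. The formal charges of the diazo group are gone on the right.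

What sits at the reacting atoms? C4 carries one methyl group and one hydrogen, and so does C2. N3 carries a methyl group, drawn trans to the methyl group on C2 across the double bond. N7 carries nothing but N1, and N1 has only C4 and N7 as neighbours. Now count neighbours on both sides. C4 and C2 each go from three to four, N3 goes from two to three, N7 goes from one to two, and N1 keeps its two.

What comes out on the right? A ring of five atoms, with three nitrogens in a row: N1, N7 and N3. Methyl groups stand on C4, on C2 and on N3, and C4 and C2 are each drawn with a defined configuration. At the saddle point, the reacting atoms C4, N1, N7, N3 and C2 form a ring of five atoms.

Counted from the complex of the two partners, the energies are electronic, at B3LYP-D3(BJ)/def2-SVP in the gas phase; how far a bond has come is measured by the share made of its change in Wiberg bond order from end to end of the path. 19.9 kcal/mol is the barrier, -23.3 kcal/mol the reaction energy. At the saddle point C4-C2 measures 2.10 Å (bond order 0.44) and N7-N3 measures 2.21 Å (bond order 0.31). On the mean the two forming bonds have come 36% of their way at the saddle point; the 53 steps of its class computed alike show a median of 37%, eight of ten between 33% and 41%: this step lies inside that span. Up to a reaction energy of -14.6 kcal/mol, their median, these steps make up the more downhill half, with saddle points at a median of 34%; the other half at 40%: in this class the bonds have come less far at the saddle points of the more downhill steps; this step is of the more downhill half. Its class beside two others computed alike, in the order of their median reaction energies; each gives that median and the median of how far the bonds have come at the saddle points: 222 steps of the kind a Curtius rearrangement: -47.6 kcal/mol, 34%; this step's own class, 53 steps: -14.6 kcal/mol, 37%; 307 steps of the kind a loss of carbon monoxide from a furan-2,3-dione to an alpha-oxoketene: +19.0 kcal/mol, 68%. Over the steps of this step's class the bond in C4-C2's place is the further along at the saddle point in 60 of every 100, the one in N7-N3's place in 0; in 40 the two are level or no call can be made; for this step no call can be made. In this step's class the bonds have come within 4 points of the class's median in eight of ten or more of the steps: so much to allow for on a next step of the class; less far the more downhill that next step is. At the more reliable ωB97M-V/def2-TZVP the median reaction energy for the Curtius rearrangement would be about -56 kcal/mol in place of -47.6 kcal/mol.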